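A: Start with the bonds. In `N[c:5]1[cH:1][n:9][cH:7][nH:8]1` one bond has to be made, C7-C1, and one has to go, N8-C7. The result is `[H]/[N:8]=[C:5](\N)[CH:1]1[N:9]=[CH:7]1`.

B: Let me read that off the drawing. The reactant is a five-membered ring built from C5, C1, N9, C7 and N8, with an amino group on C5. C7 stands between the two ring nitrogens, N9 and N8. C1 is bonded to N9 and to C5.

A: Right. When C7 is joined to C1, the atoms C1, N9 and C7 make a three-membered ring. When C7 is released from N8, the five-membered ring is open, and N8 stays on C5 with its hydrogen.

B: And the drawn double bonds move as well?

A: They do. C5-C1 drops to a single bond, N8-C5 rises to a double bond. In the product C5 carries the amino group, the imine nitrogen N8 and the small ring through C1.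

B: Then my questions. How high is the saddle point? Where on the path does it lie? Do the making and the breaking go together or one after the other? What do we count from, and in what terms?

A: On the convention, the level is B3LYP-D3(BJ)/def2-SVP in the gas phase and the energies are given in electronic energy, unless something else is named; a barrier is counted from the minimum at the reactant end of the path. On the bonds, the bond orders are of Wiberg's kind, in the IAO basis.

B: Take me to the reactant end of the path. I want the distance between C7 and C1 across the ring, and the state of the link from C7 to N8.

A: In the calculation, at 1% of the stretch of the path in which the bonds change the electronic energy at B3LYP-D3(BJ)/def2-SVP in the gas phase is 23.9 kcal/mol above the minimum at the reactant end of the path, with C7-C1 at 2.10 Å (bond order 0.03), N8-C7 at 1.44 Å (1.09).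

B: Now the location of the saddle point.

A: On this path the transition state lies at 43% of the stretch of the path in which the bonds change.

B: How many of the reacting atoms take part in its ring?

A: Four atoms form the ring at the transition state.

B: And its height?

A: The computed climb comes out as a 97.0 kcal/mol barrier in electronic energy above the minimum at the reactant end of the path at B3LYP-D3(BJ)/def2-SVP in the gas phase. On the same geometries the second method gives a 93.3 kcal/mol barrier in electronic energy above the minimum at the reactant end of the path at ωB97M-V/def2-TZVP//B3LYP-D3(BJ)/def2-SVP in the gas phase.

B: Past the top, then. I want to look at the same two contacts again on the product side: the edge of the three-membered ring, and the gap opening between C7 and N8.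

A: There, at 76% of the stretch of the path in which the bonds change the electronic energy at B3LYP-D3(BJ)/def2-SVP in the gas phase is 82.8 kcal/mol above the minimum at the reactant end of the path, with C7-C1 at 1.49 Å (bond order 0.87), N8-C7 at 1.90 Å (0.35).

B: Is there a second hump or a resting place on the way?

A: According to the calculation, the path has a single stage.

B: That leaves the sequence of the two bonds. Where does each pass its midpoint?

A: For the new bond, C7-C1 is half changed at 44% of the stretch of the path in which the bonds change. For the old one, N8-C7 is half changed at 59% of that stretch.

B: And as a statement of order?

A: As for the sequence, along the path N8-C7 lags behind C7-C1.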